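What can be read off the drawings before any number? Each reactant is a five-membered ring with one nitrogen and two adjacent carbonyl groups. In `COC(=O)[C:7]1=[C:10](C(F)(F)F)[N:6](C)[C:9](=[O:3])[C:4]1=O` a methyl group stands on N6, the methyl ester on C7 and the trifluoromethyl group on C10. The propyl member, `CCC[C:10]1=[C:7](C(=O)OC)[C:4](=[O:2])[C:9](=[O:3])[N:6]1C`, carries a propyl group on C10 and is otherwise the same. The step is drawn as `COC(=O)[C:7]1=[C:10](C(F)(F)F)[N:6](C)[C:9](=[O:3])[C:4]1=O>>COC(=O)[C:7](/[C:10](C(F)(F)F)=[N:6]/C)=[C:4]=O.[C-:9]#[O+:3]`. N6-C9 and C9-C4 break, and C9 leaves with O3 as carbon monoxide. N6-C10 and C4-C7 rise to double bonds, C9-O3 rises to a triple bond and C7-C10 drops to a single bond. The varied group stands on C10, an atom bonded to N6, and N6 loses a bond in this step.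

What should such a group do? The forecaster pictured the nitrogen lone pair pushing into C10 as N6-C9 stretches. It reasoned that propyl would tolerate this flow of density and would support the forming double bond at C10. The trifluoromethyl group was expected to pull density away from C10 and to be a poor neighbour for that double bond. The forecaster concluded that the propyl member would have the lower barrier by a clear margin.

Now the barriers. Energies are given in electronic energy at ωB97M-V/def2-TZVP//B3LYP-D3(BJ)/def2-SVP in the gas phase, unless something else is named, and a barrier is counted from the reactant at its lowest located minimum. The blind forecast that the propyl member would have the lower barrier does not hold: the barrier in electronic energy above the reactant at its lowest located minimum at ωB97M-V/def2-TZVP//B3LYP-D3(BJ)/def2-SVP in the gas phase for the trifluoromethyl member, 41.1 kcal/mol, is lower than that for the propyl member, 45.1 kcal/mol. The barrier in electronic energy above the reactant at its lowest located minimum at ωB97M-V/def2-TZVP//B3LYP-D3(BJ)/def2-SVP in the gas phase of the propyl member lies 4.0 kcal/mol above that of the trifluoromethyl member. As for the size of this difference, the blind forecast of 2.5 kcal/mol for the gap by which the propyl member would lie below the other, both barriers taken in electronic energy above the reactant at its lowest located minimum at ωB97M-V/def2-TZVP//B3LYP-D3(BJ)/def2-SVP in the gas phase, came out 6.5 kcal/mol too large.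

Does the saddle point itself differ, and in which bond? Bond orders are Wiberg bond orders in the IAO basis, at B3LYP-D3(BJ)/def2-SVP. N6 is bonded to C10, and N6-C9 is the bond to inspect now. The optimised structures have N6-C9 at 2.10 Å and C9-C4 at 2.16 Å at the transition state of the trifluoromethyl member and N6-C9 at 2.08 Å and C9-C4 at 2.32 Å at the transition state of the propyl member. The two members are about the same in the N6-C9 distance, the mean share of their change in bond order that the two breaking bonds have made and the synchronicity, all at the transition state. What about C9-C4, the other breaking bond? C9-C4 at the transition state of the propyl member, 2.32 Å, is longer than that bond at the transition state of the trifluoromethyl member, 2.16 Å.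

Where on the path do the two saddle points stand? The transition state is late in both members. And where does the step end once carbon monoxide has left? The reaction energy in electronic energy between the separate, relaxed molecules of the two sides at ωB97M-V/def2-TZVP//B3LYP-D3(BJ)/def2-SVP in the gas phase for the trifluoromethyl member, 24.4 kcal/mol, is lower than that for the propyl member, 31.1 kcal/mol. Does the order of the barriers hang on the method used for the energies? The barrier in electronic energy above the reactant at its lowest located minimum at B3LYP-D3(BJ)/def2-SVP in the gas phase for the propyl member, 48.4 kcal/mol, is higher than that for the trifluoromethyl member, 43.3 kcal/mol.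

Is the C9-C4 distance at the transition state tied to the barrier in this pair?

In this pair the lower barrier in electronic energy above the reactant at its lowest located minimum at ωB97M-V/def2-TZVP//B3LYP-D3(BJ)/def2-SVP in the gas phase goes with the shorter C9-C4 distance at the transition state.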